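`N#CC[C@:3]1([F:8])[N:5]=[N:1]1`

Let us start at the ring carbon, C3. It carries F8 and a cyanomethyl group, and it closes a three-membered ring with N5 and N1, which are joined by a double bond. The step as drawn is `N#CC[C@:3]1([F:8])[N:5]=[N:1]1>>N#CC[C:3][F:8].[N:5]#[N:1]`. As drawn, from left to right, this step is a loss of dinitrogen from a diazirine to a carbene. Reading across the arrow, C3-N5 and C3-N1 break, the ring is gone, and C3 keeps F8 and its chain while N5 and N1 leave as dinitrogen.

The saddle point and the minima on both sides were optimised at B3LYP-D3(BJ)/def2-SVP, and every other level on our board is a single point on those geometries. So we have two questions. How high is the barrier at each level? And how far apart do the levels put it for this one saddle point?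

Unless something else is named, barriers are counted from the reactant at its lowest located minimum and given in electronic energy, in the gas phase, at B3LYP-D3(BJ)/def2-SVP. We begin with the level that differs from the geometry's own in its basis set alone. In electronic energy in the gas phase, the change from B3LYP-D3(BJ)/def2-SVP to B3LYP-D3(BJ)/6-31G(d)//B3LYP-D3(BJ)/def2-SVP lowers the barrier, counted from the reactant at its lowest located minimum, by 2.4 kcal/mol. The two remaining levels each bring a new functional and a new basis set. Here is the next one. In electronic energy in the gas phase, the change from B3LYP-D3(BJ)/def2-SVP to M06-2X/def2-TZVP//B3LYP-D3(BJ)/def2-SVP raises the barrier, counted from the reactant at its lowest located minimum, by 2.4 kcal/mol. Now the last one. In electronic energy in the gas phase, the change from B3LYP-D3(BJ)/def2-SVP to ωB97X-D/6-311+G(d,p)//B3LYP-D3(BJ)/def2-SVP raises the barrier, counted from the reactant at its lowest located minimum, by 2.8 kcal/mol.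

Now we write down the barriers themselves, in the same order of levels. The calculation gives a 36.3 kcal/mol barrier above the reactant at its lowest located minimum, in electronic energy at B3LYP-D3(BJ)/def2-SVP in the gas phase. Beside it we write a 33.9 kcal/mol barrier above the reactant at its lowest located minimum, in electronic energy at B3LYP-D3(BJ)/6-31G(d)//B3LYP-D3(BJ)/def2-SVP in the gas phase. Then comes a 38.7 kcal/mol barrier above the reactant at its lowest located minimum, in electronic energy at M06-2X/def2-TZVP//B3LYP-D3(BJ)/def2-SVP in the gas phase. The last entry in this column is a 39.1 kcal/mol barrier above the reactant at its lowest located minimum, in electronic energy at ωB97X-D/6-311+G(d,p)//B3LYP-D3(BJ)/def2-SVP in the gas phase.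

What about the right-hand side of the arrow against the left? The step has a reaction energy that comes to 12.1 kcal/mol between the separate, relaxed molecules of the two sides, in electronic energy at B3LYP-D3(BJ)/def2-SVP in the gas phase. Next on the board goes a reaction energy that comes to 11.8 kcal/mol between the separate, relaxed molecules of the two sides, in electronic energy at B3LYP-D3(BJ)/6-31G(d)//B3LYP-D3(BJ)/def2-SVP in the gas phase. Then we have a reaction energy that comes to 8.9 kcal/mol between the separate, relaxed molecules of the two sides, in electronic energy at M06-2X/def2-TZVP//B3LYP-D3(BJ)/def2-SVP in the gas phase. The column closes with a reaction energy that comes to 9.5 kcal/mol between the separate, relaxed molecules of the two sides, in electronic energy at ωB97X-D/6-311+G(d,p)//B3LYP-D3(BJ)/def2-SVP in the gas phase.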